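Question: for the single step `C[C@@H](O)[C@@H:7]1[O:9][CH2:2]1>>C[C@@H](O)[C-:7]=[O+:9][CH3:2]`, what would a forecaster who sees only the structures predict for the barrier, for the changing bonds and for the position of the transition state, and what does the calculation give?

The forecaster could see the drawn structures, the list of bonds that change, the level of theory and the medium. It could see no energy, no distance and no bond order. The reactant `C[C@@H](O)[C@H:7]1[CH2:2][O:9]1` is a three-membered cyclic ether made of C7, O9 and C2. C7 carries the hydrogen H7 and the side chain with the hydroxyl group, and C2 is a methylene group. In the product `[CH3:2][O+:9]=[C-:7][C@@H](C)O` the ring is gone. C7-C2 breaks, C7-H7 breaks, and C2-H7 forms, so that C2 ends as a methyl group on O9. C7 is drawn with a negative formal charge and a double bond to O9, which is drawn with a positive formal charge. The three atoms C7, H7 and C2 make up the ring of reacting atoms at the transition state.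

The forecaster reasoned that the step is the reverse of a carbene centre inserting into a bond between carbon and hydrogen of its own methyl group. It reasoned that such an insertion should be very easy. The forward step would then have to pay almost the whole cost of making the carbene centre from the cyclic ether. The forecaster thought that the opening of the small ring and the lone pair on the oxygen would give some of that cost back, but it held that this would not make up for the two single bonds given up. The forecaster concluded that the barrier should lie only slightly above the energy of the product. The forecaster inferred that a transition state so close to the product in energy should also look like the product. The bond between the two ring carbons was expected to be largely gone, stretched well beyond its length in the ring. The migrating hydrogen was expected to have crossed most of the way to the methylene carbon, and the forecaster pictured the new bond as only moderately stretched against an ordinary bond between carbon and hydrogen.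

Now the calculation, geometry before energy. At the start the ring has a C7-C2 distance of 1.47 Å at the reactant end of the path and a C7-H7 distance of 1.10 Å. The saddle point shows 1.23 Å for C2-H7 and 1.46 Å for C7-H7 and 1.83 Å for C7-C2 at the transition state. On where the hydrogen stands between its two carbons, C2-H7 at the transition state, 1.23 Å, is shorter than C7-H7, 1.46 Å. The length toward which the new bond is heading is a C2-H7 distance of 1.10 Å at the product end of the path.

Distances are one gauge, and bond orders are another. A word on terms: by bond order is meant the Wiberg bond order in the IAO basis, by charge the IAO charge, at B3LYP-D3(BJ)/def2-SVP. For the three bonds the calculation gives a C2-H7 bond order of 0.57 at the transition state, a C7-H7 bond order of 0.32 and a C7-C2 bond order of 0.44. The remaining ring bond of C7 has a C7-O9 bond order of 0.98. As an average over the bonds, the three forming and breaking bonds have made 62% of their change in bond order on average. As for the shape of the path, the path has a single stage.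

The charges at the moving hydrogen come next. The calculation gives H7 with a charge of 0.11 e at the reactant end of the path and H7 with a charge of 0.18 e at the transition state. The carbon that it leaves appears as C7 with a charge of 0.06 e at the reactant end of the path and as C7 with a charge of -0.04 e at the transition state.

The question of height remains. The convention is this: unless something else is named, an energy here is an electronic energy at ωB97M-V/def2-TZVP on geometries from B3LYP-D3(BJ)/def2-SVP in the gas phase, and a barrier is counted from the minimum at the reactant end of the path. For the climb the calculation gives a 76.0 kcal/mol barrier in electronic energy above the minimum at the reactant end of the path at ωB97M-V/def2-TZVP//B3LYP-D3(BJ)/def2-SVP in the gas phase. For the whole step it gives a reaction energy of 42.6 kcal/mol in electronic energy between the minima at the two ends of the path at ωB97M-V/def2-TZVP//B3LYP-D3(BJ)/def2-SVP in the gas phase. At this level the transition state lies further above the product than the forecaster expected.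

The verdicts follow, guess by guess. On the position along the path: the blind forecast that the transition state would be late holds: the transition state is late. On the new bond to hydrogen: the blind forecast of 1.35 Å for C2-H7 at the transition state came out 0.12 Å too long, which counts as a hit. On the bond between the ring carbons: the forecast of 2.15 Å for C7-C2 came out 0.32 Å too long. On the energy: the blind forecast of 66.0 kcal/mol for the barrier in electronic energy above the minimum at the reactant end of the path at ωB97M-V/def2-TZVP//B3LYP-D3(BJ)/def2-SVP in the gas phase came out 10.0 kcal/mol too low.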